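`O=[C:2]=[C:7](Cl)Cl.C1[CH:1]=[CH:6]1`

Reading the drawing: two chlorine atoms sit on C7 of the ketene `O=[C:2]=[C:7](Cl)Cl`, and the carbonyl oxygen sits on its neighbour C2. In the cyclopropene `C1[CH:1]=[CH:6]1` the reacting atoms C1 and C6 each carry one hydrogen, and one methylene group bridges them. The product side holds one molecule, `O=[C:2]1[C:7](Cl)(Cl)[C@@H:6]2C[C@H:1]12`. The step drawn here, read from left to right, is a [2+2] cycloaddition of a ketene with an alkene to a cyclobutanone. Two bonds form: C7-C6 forms between the carbon bearing both chlorines and one alkene carbon, and C2-C1 forms between the carbonyl carbon and the other. No bond breaks as drawn. C7-C2 drops to a single bond, and C1-C6 drops to a single bond. The new four-membered ring runs through C2, C7, C6 and C1, and it shares C1-C6 with the three-membered ring of the former cyclopropene, now saturated. Energies, geometries and harmonic frequencies alike come from B3LYP-D3(BJ)/def2-SVP, gas phase; for both reaction energies the reactant side's energy is taken off the product side's: a difference between the separate, relaxed molecules of the two sides; in this class two molecules become one. The correction of this step is +4.4 kcal/mol: its reaction energy is -67.1 kcal/mol in electronic energy and -62.7 kcal/mol with zero-point energy. Zero-point energy is what vibrations hold even at absolute zero; two molecules end as one, so free motion has turned into further vibrations, and the product side holds more zero-point energy. Over 22,029 computed steps of every class in which two molecules become one (up to 28 non-hydrogen atoms), the median correction is +4.5 kcal/mol, four in five from +3.4 kcal/mol to +5.6 kcal/mol; where no class is known, add 4.5 kcal/mol to the electronic reaction energy and keep a margin of 1.1 kcal/mol. That margin comes from the classes counted, most of them cycloadditions, and holds less often outside them. The 85 steps counted for this class have their median correction at +4.1 kcal/mol, and four in five of the corrections lie between +3.5 kcal/mol and +5.0 kcal/mol; the step told here stands inside that range. On a further step of the class the estimate of the reaction energy with zero-point energy is its electronic reaction energy plus 4.1 kcal/mol, give or take 0.9 kcal/mol, that range's farthest reach from its median; both margins are on the correction between the two kinds of energy, neither on the level's own error. On this step, by the count of molecules alone, -67.1 kcal/mol plus 4.5 kcal/mol gives -62.6 kcal/mol, 0.1 kcal/mol from the computed -62.7 kcal/mol: inside the count's margin of 1.1 kcal/mol. The class's rule on this step: -67.1 kcal/mol plus 4.1 kcal/mol gives -63.0 kcal/mol, 0.3 kcal/mol from the computed -62.7 kcal/mol, inside the class's margin of 0.9 kcal/mol; the nearer estimate is the coarser one.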